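Let us start with the drawing, and please read it with me: `C[Si](C)(C)[C@:6]1(C)[CH:2]=[CH:1][O:4]1>>C[Si](C)(C)/[C:6](C)=[CH:2]\[CH:1]=[O:4]`. On the left, C6 carries a trimethylsilyl group and a methyl group, and it is joined to O4 and to C2 as well. C6 is a stereocentre as drawn. Next to it, C2 and C1 each carry one hydrogen and share a double bond. C1 is also bonded to O4, and that link closes the loop. What sort of ring is it? Count along it and you get a four-membered ring with one oxygen and three carbons.

Now compare the right-hand side. What has to change to get there? O4-C6 breaks, and the ring is open. C2-C6 rises to a double bond. O4-C1 rises to a double bond as well, and C1-C2 drops to a single bond. What stays in place? The silyl group and the methyl group both remain on C6, which is no longer a stereocentre. C1 keeps its hydrogen and is now an aldehyde carbon. In the product as drawn, the silyl group and C1 stand on the same side of the double bond between C6 and C2.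

As drawn, from left to right, this step is a four-electron ring opening of a 2H-oxete.

So you have the atoms and the bonds, and the drawing can take you no further. What is still open? How high is the way across, where on the path does the transition state lie, and what shape does the path have? For all that comes now, the level is B3LYP-D3(BJ)/def2-SVP in the gas phase and the energies are given in electronic energy, unless something else is named; a barrier is counted from the minimum at the reactant end of the path. Bond orders are Wiberg bond orders in the IAO basis.

Keep your eye on the ring bond that has to break, the one joining the oxygen to the carbon with the silyl group. At 22% of the stretch of the path in which the bonds change the electronic energy at B3LYP-D3(BJ)/def2-SVP in the gas phase is 13.7 kcal/mol above the minimum at the reactant end of the path, with O4-C6 at 1.77 Å (bond order 0.74).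

How high is the top of the path? The climb comes out as a 20.1 kcal/mol barrier in electronic energy above the minimum at the reactant end of the path at B3LYP-D3(BJ)/def2-SVP in the gas phase. Beside it stands a 23.0 kcal/mol barrier in electronic energy above the minimum at the reactant end of the path at ωB97M-V/def2-TZVP//B3LYP-D3(BJ)/def2-SVP in the gas phase.

Where does that top lie? The transition state comes at 56% of the stretch of the path in which the bonds change, and judged by how far the bond changes have come, the transition state is central. And the breaking bond, where does it stand in its change? O4-C6 reaches half of its change at 56% of the stretch of the path in which the bonds change. What shape does the path have, then? The path runs in one stage.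

Now go past the top and look at the same oxygen and carbon once more. At 97% of the stretch of the path in which the bonds change the electronic energy at B3LYP-D3(BJ)/def2-SVP in the gas phase is 9.9 kcal/mol above the minimum at the reactant end of the path, with O4-C6 at 2.32 Å (bond order 0.14). The point at 97% of that stretch is not the path's end: its energy stands 38.2 kcal/mol above the minimum at the product end of the path. The step has a reaction energy in electronic energy between the minima at the two ends of the path at B3LYP-D3(BJ)/def2-SVP in the gas phase that comes to -28.3 kcal/mol.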